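In `[H]/[N:3]=[C:7](\C)C[CH2:5][OH:9]` the imine carbon C7 carries a methyl group, the nitrogen N3 with its one hydrogen, and a methylene group. That methylene leads to C5, which bears the hydrogen H5 and the hydroxyl oxygen O9, and O9 holds H9. With labels the molecule is `[H]/[N:3]=[C:7](\C)C[CH2:5][OH:9]`, and the product is `C[CH:7](C[CH:5]=[O:9])[NH2:3]`.

Which bonds must change to get from one drawing to the other? H5 leaves C5 and arrives on C7: C5-H5 breaks and C7-H5 forms. H9 leaves O9 and arrives on N3: O9-H9 breaks and N3-H9 forms. C5-O9 rises to a double bond, and C7-N3 drops to a single bond. An alcohol and an imine go in, an aldehyde and an amine come out, all within one molecule.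

What shape does the saddle point take? There the reacting atoms form a ring of six atoms, with two hydrogens passing across it in the same step.

How high does this saddle point lie, and what remains between the two ends of the path? A convention comes before any number: energies are given in electronic energy at B3LYP-D3(BJ)/def2-SVP in the gas phase, unless something else is named, and a barrier is counted from the minimum at the reactant end of the path. On its own geometries the search yields a barrier of 49.5 kcal/mol in electronic energy above the minimum at the reactant end of the path at B3LYP-D3(BJ)/def2-SVP in the gas phase. Between imine alcohol and amino aldehyde the calculation finds a reaction energy of -1.5 kcal/mol in electronic energy between the minima at the two ends of the path at B3LYP-D3(BJ)/def2-SVP in the gas phase.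

What does the same name without its dispersion term say, as a single point on those structures? It returns a barrier of 50.2 kcal/mol in electronic energy above the minimum at the reactant end of the path at B3LYP/def2-SVP//B3LYP-D3(BJ)/def2-SVP in the gas phase. Set against the starting level, going from B3LYP-D3(BJ)/def2-SVP to B3LYP/def2-SVP//B3LYP-D3(BJ)/def2-SVP, in electronic energy in the gas phase, moves the barrier, counted from the minimum at the reactant end of the path, by 0.6 kcal/mol, which counts as about the same. For the two ends it has a reaction energy of -1.4 kcal/mol in electronic energy between the minima at the two ends of the path at B3LYP/def2-SVP//B3LYP-D3(BJ)/def2-SVP in the gas phase.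

What comes with the next name on the list? The single points there yield a barrier of 54.7 kcal/mol in electronic energy above the minimum at the reactant end of the path at M06-2X/def2-TZVP//B3LYP-D3(BJ)/def2-SVP in the gas phase. In terms of the shift, going from B3LYP-D3(BJ)/def2-SVP to M06-2X/def2-TZVP//B3LYP-D3(BJ)/def2-SVP, in electronic energy in the gas phase, raises the barrier, counted from the minimum at the reactant end of the path, by 5.2 kcal/mol. The two minima are separated by a reaction energy of -0.8 kcal/mol in electronic energy between the minima at the two ends of the path at M06-2X/def2-TZVP//B3LYP-D3(BJ)/def2-SVP in the gas phase.

And the remaining level? Here the saddle point stands at a barrier of 53.2 kcal/mol in electronic energy above the minimum at the reactant end of the path at ωB97M-V/def2-TZVP//B3LYP-D3(BJ)/def2-SVP in the gas phase. Against the geometry's own level, going from B3LYP-D3(BJ)/def2-SVP to ωB97M-V/def2-TZVP//B3LYP-D3(BJ)/def2-SVP, in electronic energy in the gas phase, raises the barrier, counted from the minimum at the reactant end of the path, by 3.7 kcal/mol. For the ends of the path the result is a reaction energy of -1.8 kcal/mol in electronic energy between the minima at the two ends of the path at ωB97M-V/def2-TZVP//B3LYP-D3(BJ)/def2-SVP in the gas phase.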